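Which bonds change when this copper boryl alkene complex becomes an alkyl copper compound? `[Cu:3]<-1([B:2]2OC(C)(C)C(C)(C)O2)(<-[CH:5](Cn2nnc(c2C)-c2ncnc3[nH]ccc23)=[CH2:1]1)<-[P:4](C(C)(C)C)(C(C)(C)C)C>>[Cu:3](<-[P:4](C)(C(C)(C)C)C(C)(C)C)[C@@H:5]([CH2:1][B:2]1OC(C)(C)C(C)(O1)C)Cn1nnc(-c2ncnc3c2cc[nH]3)c1C`. In the drawing C1-B2 forms while Cu3-B2 and Cu3-C1 break. The step is the shift of a boryl group from copper to the end carbon of a bound alkene. What sits on the metal? At the start Cu3 holds di-tert-butylmethylphosphine. Cu3 also holds the pinacol boryl group through B2, and it holds the alkene side-on through C5 and C1. C5 bears a methylene that leads to a methyl-substituted triazole carrying a pyrrolopyrimidine. In the end structure, Cu3 holds the phosphine and C5, while C1 carries the boryl group. The drawing set the direction of addition, the calculation did not find it, and the direction with Cu3 on C1 is not covered here. The neural network potential OrbMol v2 provided both energies and geometries; OrbMol v2 imitates ωB97M-V/def2-TZVPD, and a small network taught at this level on similar steps corrected energies and geometries alike. All three points were calculated as singlets. No other reactive group of the molecule was tested.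

The forecaster had the structures, the type of step, the method and a remark on the start, but no number. The forecaster judged B2 a good migrating group: the boron kept an empty-like p orbital, only partly checked by its two ring oxygens, and it could accept density from C1 as it swung across. It therefore expected an early to moderately advanced four-centre saddle point and a fairly low climb. It reasoned that the unhindered C1 would take the boron and leave Cu3 on C5, at a small cost, with the inductive pull of the heteroaryl-bearing methylene helping the new copper-carbon bond. It expected the tert-butyl groups to favour the change from triangular to near-linear copper, yet it judged that a weakly held alkene began from a comfortable minimum. It reasoned that strong carbon-boron and copper-carbon sigma bonds, replacing a carbon-carbon pi bond and a copper-boron bond, made the step strongly downhill, although the poorly coordinated copper of the product gave some of that gain back. It also expected Cu3-B2 to stretch at the saddle point.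

What did the calculation find? The scale is gas-phase electronic energy, from the starting minimum. The path begins with a climb of 11.6 kcal/mol to the saddle point. One starting conformer lies behind the barrier. For the barrier the guess was 12.0 kcal/mol, 0.4 kcal/mol too high. And where does the step finish? The end lies 23.6 kcal/mol below the start. The guess of -24.0 kcal/mol for end minus start was 0.4 kcal/mol too low.

How does the metal hold B2 on the way up? Cu3-B2 is 2.03 Å in the first minimum and 2.07 Å at the saddle point. The forecast of 2.20 Å for Cu3-B2 at the saddle came out 0.13 Å too long. What happens to the alkene? Cu3-C1 runs from 2.04 Å through 1.97 Å in the transition structure to 2.95 Å. C5-C1 moves from 1.38 Å through 1.48 Å at the saddle point to 1.55 Å. Cu3-C5 moves from 2.10 Å in the first minimum to 2.02 Å at the saddle point and to 1.96 Å in the second minimum. And the phosphine? In the first minimum Cu3-P4 is 2.25 Å, at the saddle point 2.18 Å, in the second minimum 2.23 Å. Finally, what of the new bond? In the second minimum C1-B2 reads 1.56 Å. No length is given for C1-B2 at the transition state, where the method is less sure.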